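How high is the barrier for this step? Let's go to the drawing first.

`[Pd+:3]([c:1]1[n+](nn(-c2ccccc2)c1SC)[O-])(<-[P:4](C(C)(C)C)(c1ccccc1-c1ccccc1)C(C)(C)C)<-[OH:5][B-:2]1(OCCO1)[c:6]1ccc(F)cc1>>[Pd:3]([c:1]1[n+]([O-])nn(c1SC)-c1ccccc1)([c:6]1ccc(F)cc1)(<-[P:4](c1ccccc1-c1ccccc1)(C(C)(C)C)C(C)(C)C)<-[OH:5][B:2]1OCCO1`

As drawn, the step is a transmetalation from boron to palladium. Reading the start: Pd3 carries a positive charge and holds C1 of the triazole oxide ring, P4 and the hydroxyl oxygen O5. B2 carries a negative charge, sits in the glycol ring, and holds O5 and the fluorophenyl ring. The triazole ring has its oxide on the nitrogen beside C1, a methylthio group on the other carbon, and a phenyl group on the nitrogen next to that carbon. Both energies and geometries stem from a neural network potential named OrbMol v2. P4 belongs to biphenylyl di-tert-butylphosphine. At the start C6 is bound to B2 and already reaches the fourth site on Pd3. Pd3-C6 forms and C6-B2 breaks. Across the arrow both charges are gone, and B2 keeps O5 and the glycol ring.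

The forecaster took Pd3 for an electron-hungry centre and saw the ring through Pd3, O5, B2 and C6 as already set up, with the aryl group needing only to slide across. It reasoned that the crowded anionic boron, a decent migrating group and the neutralising of charge in the gas phase all pushed the barrier down. Against that it weighed the demanding site opposite phosphorus, the tert-butyl groups and biaryl crowding the incoming ring, and the tilt the ring had to make to touch metal and boron at once. From these it settled on a modest barrier. Looking ahead, it pictured boron relaxing to a neutral centre fed by the glycol oxygens, and a strong palladium-aryl bond whose gain was limited by the phosphine opposite, which made the step moderately downhill. It placed the saddle point early to central, with the forming bond still long and the breaking bond only partly stretched.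

Okay, now the calculation. Gas-phase electronic energy is meant, measured from the starting form, except where stated. This step carries a 9.6 kcal/mol barrier in electronic energy. The barrier rests on one initial conformer. On the barrier in electronic energy the forecaster named 10.0 kcal/mol, which is 0.4 kcal/mol too high. The step also carries a free energy barrier of 8.3 kcal/mol at 298 K (Grimme's treatment of low modes). The second minimum sits 5.7 kcal/mol below the first in electronic energy. The guess for the end minus the start in electronic energy, -9.0 kcal/mol, was 3.3 kcal/mol too low. In free energy at 298 K the end lies at -7.4 kcal/mol against the start. The end form faces a return barrier of 15.3 kcal/mol in electronic energy.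

On to the geometry. Pd3-C6 moves from 2.34 Å in the form it leaves to 2.14 Å at the saddle and to 2.02 Å in the form it reaches. On the forming bond at the saddle point the forecaster offered 2.21 Å, which is 0.07 Å too long. C6-B2 is 1.64 Å in the form it leaves and 1.96 Å in the transition structure. For the breaking bond at the transition state the forecast was 1.84 Å, 0.12 Å too short. Around Pd3, C6 faces P4 and O5 faces C1 at the transition state. At the saddle point the angle C1-Pd3-O5 comes to 167°; it is 167° in the form it leaves and 168° in the form it reaches. In the form it leaves the angle Pd3-C6-B2 is 84°, at the transition state 77°. Pd3-P4 is 2.31 Å in the form it leaves, 2.37 Å at the saddle and 2.46 Å in the form it reaches. Pd3-C1 keeps the value 1.97 Å from start to end.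

The potential stands in for ωB97M-V/def2-TZVPD. These notes cover this one step between its two minima. Just this one step of the cycle was computed.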